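`[H]/N=[CH:1]/[N:5]=[N:9]/C`

Look at the bonds that have to be made and broken. C1-H1 breaks, and N5-H1 forms. That is the whole step as drawn: the hydrogen H1 leaves the carbon C1 and settles on the neighbouring nitrogen N5.

Here is the reactant with its labels, `[H]/N=[CH:1]/[N:5]=[N:9]/C`. You see that C1 carries H1, that C1 is bonded to N5, and that N5 is doubly bonded to N9, which bears the methyl group. What does the product look like? It is `[H]/N=[C-:1]/[NH+:5]=[N:9]/C`. C1 now carries a formal negative charge and N5, with the former H1 on it, a formal positive one. The hydrogen moves between two atoms that are directly bonded to each other.

Where do the structures come from? The saddle point and the minima on both sides of it were optimised at B3LYP-D3(BJ)/def2-SVP in the gas phase. Every other level you will meet today is a single point on those geometries.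

Now the questions. How high is the climb from the reactant to the saddle point? And how does the number differ once you change the level? Before any energy, the convention: energies are given in electronic energy at B3LYP-D3(BJ)/def2-SVP in the gas phase, unless something else is named, and a barrier is counted from the minimum at the reactant end of the path.

Take the shifts one level at a time, beginning with the level that keeps the same basis set. Set against B3LYP-D3(BJ)/def2-SVP, B3LYP/def2-SVP//B3LYP-D3(BJ)/def2-SVP moves the barrier, counted from the minimum at the reactant end of the path, by 0.1 kcal/mol, which counts as about the same, both in electronic energy in the gas phase.

What comes with the next level? Set against B3LYP-D3(BJ)/def2-SVP, M06-2X/def2-TZVP//B3LYP-D3(BJ)/def2-SVP raises the barrier, counted from the minimum at the reactant end of the path, by 6.6 kcal/mol, both in electronic energy in the gas phase.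

And the remaining one? Set against B3LYP-D3(BJ)/def2-SVP, ωB97M-V/def2-TZVP//B3LYP-D3(BJ)/def2-SVP raises the barrier, counted from the minimum at the reactant end of the path, by 7.9 kcal/mol, both in electronic energy in the gas phase.

With the shifts in your notes, you can write down the barriers themselves, in the same order of levels. For this hydrogen shift, with the saddle point and the minima on both sides kept as optimised at B3LYP-D3(BJ)/def2-SVP, the barrier in electronic energy above the minimum at the reactant end of the path in the gas phase comes to 68.8 kcal/mol at B3LYP-D3(BJ)/def2-SVP, 68.8 kcal/mol at B3LYP/def2-SVP, 75.4 kcal/mol at M06-2X/def2-TZVP and 76.7 kcal/mol at ωB97M-V/def2-TZVP.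

One question is still open: where does the product end of the path lie relative to the reactant end? At the geometry's own level the calculation gives a reaction energy of 40.5 kcal/mol in electronic energy between the minima at the two ends of the path at B3LYP-D3(BJ)/def2-SVP in the gas phase. The single point that keeps the same basis set yields a reaction energy of 40.6 kcal/mol in electronic energy between the minima at the two ends of the path at B3LYP/def2-SVP//B3LYP-D3(BJ)/def2-SVP in the gas phase. For the next level you note a reaction energy of 47.8 kcal/mol in electronic energy between the minima at the two ends of the path at M06-2X/def2-TZVP//B3LYP-D3(BJ)/def2-SVP in the gas phase. The final entry is a reaction energy of 48.9 kcal/mol in electronic energy between the minima at the two ends of the path at ωB97M-V/def2-TZVP//B3LYP-D3(BJ)/def2-SVP in the gas phase.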